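`Br[c:3]1[cH:9][cH:6]o[cH:7]1.CO/[CH:5]=[CH:2]/C=O`

We start from what the drawing gives us. On one side of the board stands the furan `Br[c:3]1[cH:9][cH:6]o[cH:7]1`, and it offers C6 and C7, the two carbons beside the ring oxygen. Bromine sits on C3, the neighbour of C7. On the other side stands an alkene that offers C5 and C2, with the aldehyde group on C2. The group we vary sits on C5, and C5 is itself an atom that forms a new bond. In the methoxy member the alkene is `CO/[CH:5]=[CH:2]/C=O`, and in the trifluoromethyl member it is `O=C/[CH:2]=[CH:5]/C(F)(F)F`. Two bonds form, C6-C5 and C7-C2. In both members the reacting atoms make a ring of six atoms at an exo transition state, with the aldehyde's carbonyl group s-cis to the reacting double bond beside it.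

What might we guess from this much? The forecaster reasoned that the methoxy oxygen would feed its lone pair through the alkene into the aldehyde. It reasoned that C2 would then be a poorer acceptor of the furan's electrons. The forecaster argued that the free methoxy partner would also lose this conjugation on the way to the transition state. The forecaster expected the trifluoromethyl group to withdraw electrons and make C2 and C5 keener acceptors. The forecaster concluded that the trifluoromethyl member would have the lower barrier, and it guessed a size for the gap.

The level is ωB97M-V/def2-TZVP//B3LYP-D3(BJ)/def2-SVP in the gas phase and the energies are given in electronic energy, unless something else is named; a barrier is counted from the separated molecules. The blind forecast that the trifluoromethyl member would have the lower barrier holds: the barrier in electronic energy above the separated molecules at ωB97M-V/def2-TZVP//B3LYP-D3(BJ)/def2-SVP in the gas phase for the trifluoromethyl member, 13.9 kcal/mol, is lower than that for the methoxy member, 26.7 kcal/mol. On the size of the gap, the blind forecast of 4.0 kcal/mol for the gap by which the trifluoromethyl member would lie below the other, both barriers taken in electronic energy above the separated molecules at ωB97M-V/def2-TZVP//B3LYP-D3(BJ)/def2-SVP in the gas phase, came out 8.8 kcal/mol too small. Set side by side, the barrier in electronic energy above the separated molecules at ωB97M-V/def2-TZVP//B3LYP-D3(BJ)/def2-SVP in the gas phase of the methoxy member lies 12.8 kcal/mol above that of the trifluoromethyl member. Taken at the level of the geometries, the barrier in electronic energy above the separated molecules at B3LYP-D3(BJ)/def2-SVP in the gas phase for the trifluoromethyl member, 9.5 kcal/mol, is lower than that for the methoxy member, 23.5 kcal/mol.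

Now we look at the two transition states, and we need one convention for that: by bond order is meant the Wiberg bond order in the IAO basis, by charge the IAO charge, at B3LYP-D3(BJ)/def2-SVP. The varied group stands on C5. The bond to ask about next is C6-C5. C6-C5 at the transition state of the trifluoromethyl member, 1.98 Å, is longer than that bond at the transition state of the methoxy member, 1.91 Å. Then we turn to the aldehyde end, where C7-C2 at the transition state of the trifluoromethyl member, 2.32 Å, is longer than that bond at the transition state of the methoxy member, 2.27 Å. Next we compare the two bonds inside each member. At the transition state of the methoxy member, C7-C2 is less advanced than C6-C5, and C6-C5 is further along than C7-C2 at the transition state of the trifluoromethyl member. Along the path, the transition state is central in both members.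

Where does the step end? The reaction energy in electronic energy between the separate, relaxed molecules of the two sides at ωB97M-V/def2-TZVP//B3LYP-D3(BJ)/def2-SVP in the gas phase for the methoxy member, -7.3 kcal/mol, is higher than that for the trifluoromethyl member, -18.0 kcal/mol.

Now the charges. At the two reacting carbons of the furan ring, the two members are about the same in the charge on C6 and the charge on C7, all at the transition state. At the carbon that carries the varied group, the charge on C5 at the transition state of the methoxy member, 0.08 e, is more positive than that at the transition state of the trifluoromethyl member, -0.18 e. At the carbon that carries the aldehyde, the charge on C2 at the transition state of the methoxy member, -0.26 e, is more negative than that at the transition state of the trifluoromethyl member, -0.22 e. Does the charge on C2 at the transition state go along with the barrier here?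

In this pair the lower barrier in electronic energy above the separated molecules at ωB97M-V/def2-TZVP//B3LYP-D3(BJ)/def2-SVP in the gas phase goes with the less negative charge on C2 at the transition state.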